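Picture somebody handed only the drawn structures. The forecaster thought at once of six atoms passing bonds around a single cyclic array. Let us name the players before we follow that thought: partner A is `C[C:8]1=N[C:2]1(C)[OH:6]`, which bears C2, H6, O6 and C8, and partner B is `C[CH:3]=[O:7]`, which bears C3 and O7. The whole change, with labels, is `C[CH:3]=[O:7].C[C:8]1=N[C:2]1(C)[OH:6]>>C[CH:3]([OH:7])/[C:8](C)=N\[C:2](C)=[O:6]`.

What can you read off the drawing yourself? H6 sits on O6, and O6 sits on C2, a carbon of the three-membered ring. C8 is the neighbouring ring carbon, doubly bonded to nitrogen. On the way to `C[C:2](=[O:6])/N=[C:8](/C)[CH:3](C)[OH:7]` the O6-H6 bond breaks and the O7-H6 bond forms. The ring bond C2-C8 breaks, and C3-C8 forms as a new bond to the aldehyde carbon. C2-O6 rises to a double bond, while C3-O7 drops to a single bond.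

How high did the climb look to the forecaster? The forecaster reasoned that opening the small ring would release a good deal of energy. It reasoned that the proton would reach O7 just as that oxygen turned basic, so that charge would pile up on neither oxygen. Against this, the forecaster argued that C8 would have to bend out of its ring and that the aldehyde carbon would be only weakly activated. A moderate barrier was therefore expected.

And the geometry? The forecaster pictured the ring bond as lengthened yet still partly intact, and it pictured the new carbon-carbon bond as longer than a finished bond but inside contact distance. With the proton expected to be in transit between the two oxygens, the forecaster judged the transition state to be central.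

Now to the calculation. The reacting atoms do form a ring of six atoms, and the saddle point shows C3-C8 at 2.28 Å and O7-H6 at 1.34 Å and C2-C8 at 1.81 Å and O6-H6 at 1.11 Å at the transition state. Which motion carries the system over the top? The calculation gives a single imaginary frequency of 815i cm-1, and O7-H6 makes up 58% of the stretching of the four forming and breaking bonds in the imaginary mode.

How far have the bonds travelled? A word on definitions: bond orders are Wiberg bond orders in the IAO basis and charges are IAO charges, at B3LYP-D3(BJ)/def2-SVP. On that scale C2-C8 has covered 56% of the way to its product bond order at the transition state, whereas C3-C8 has covered 35% of the way to its product bond order. For the whole set, on average the four forming and breaking bonds stand at 39% of their change in bond order.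

Next come the energies, and their convention is this: unless something else is named, an energy here is an electronic energy at M06-2X/def2-TZVP on geometries from B3LYP-D3(BJ)/def2-SVP in the gas phase, and a barrier is counted from the complex of the two partners. The calculation gives a 35.7 kcal/mol barrier in electronic energy above the complex of the two partners at M06-2X/def2-TZVP//B3LYP-D3(BJ)/def2-SVP in the gas phase. Across the levels, the same saddle point gives a barrier in electronic energy above the complex of the two partners in the gas phase of 31.8 kcal/mol at B3LYP-D3(BJ)/def2-SVP, 36.3 kcal/mol at ωB97M-V/def2-TZVP and 35.7 kcal/mol at M06-2X/def2-TZVP.

Now take the forecast item by item. On the new carbon-carbon bond: the blind forecast of 2.15 Å for C3-C8 at the transition state came out 0.13 Å too short, which counts as a hit. On the ring bond: the forecast of 1.95 Å for C2-C8 came out 0.14 Å too long, which counts as a hit. On the character of the saddle point: the blind forecast that the transition state would be central does not hold: this is an early transition state. On the barrier: the blind forecast of 23.0 kcal/mol for the barrier in electronic energy above the complex of the two partners at M06-2X/def2-TZVP//B3LYP-D3(BJ)/def2-SVP in the gas phase came out 12.7 kcal/mol too low.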